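How far off was a forecast of this shift that worked from the drawn structures alone?

Good question; let us take it in order. The forecaster saw the two structures, `[CH2:2]=[C:5](C)[CH2:7][O:6][C:4](=[NH:1])C(F)(F)F` and `C=C(C)CNC(=O)C(F)(F)F`, along with the bonds that change, the level and the medium. It saw no number of the calculation: no energy, no length, no bond order.

Start where it started. In the reactant, N1 carries one hydrogen and a double bond to C4. C4 also bears the trifluoromethyl group and O6, and O6 is joined to C7. C7 is joined to C5, which holds a methyl group and a double bond to C2. In this step N1-C2 forms and O6-C7 breaks. C4-O6 rises to a double bond and N1-C4 drops to a single bond. C7-C5 rises to a double bond and C5-C2 drops to a single bond. The reacting atoms form a ring of six atoms at the transition state, in a chair.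

The forecaster reasoned that bond breaking and bond forming would compensate each other around this ring. It concluded that the barrier would stay within thermal reach. The forecaster argued that the amide product would be much more stable than the reactant. It inferred that the transition state should be early. The forming N1-C2 bond should then still be long, and the breaking O6-C7 bond should be only modestly stretched. It guessed a figure for the barrier and for each of these two lengths.

Now to the calculation, beginning with the energy. Barriers are counted from the reactant at its lowest located minimum; unless something else is named they are given in electronic energy, in the gas phase, at PBE0-D3(BJ)/def2-TZVP//B3LYP-D3(BJ)/def2-SVP. The overall change comes out as a reaction energy in electronic energy between the separate, relaxed molecules of the two sides at PBE0-D3(BJ)/def2-TZVP//B3LYP-D3(BJ)/def2-SVP in the gas phase that comes to -19.3 kcal/mol. For the climb to the saddle point the calculation has a 34.8 kcal/mol barrier in electronic energy above the reactant at its lowest located minimum at PBE0-D3(BJ)/def2-TZVP//B3LYP-D3(BJ)/def2-SVP in the gas phase. The blind forecast of 27.0 kcal/mol for the barrier in electronic energy above the reactant at its lowest located minimum at PBE0-D3(BJ)/def2-TZVP//B3LYP-D3(BJ)/def2-SVP in the gas phase was 7.8 kcal/mol too low.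

Then the geometry. The path runs in one stage, and its saddle point has a single imaginary frequency of 419i cm-1. The path carries the new bond to N1-C2 at 1.45 Å at the product end of the path, and the saddle point has N1-C2 at 2.21 Å at the transition state. The forecast of 2.20 Å for N1-C2 was 0.01 Å too short, which counts as a hit. The old bond starts from O6-C7 at 1.44 Å at the reactant end of the path, and the saddle point has O6-C7 at 2.00 Å at the transition state. The forecast of 1.95 Å for O6-C7 was 0.05 Å too short, which counts as a hit.

Next comes the question of how far each bond has come. Charges are IAO charges and bond orders are Wiberg bond orders in the IAO basis, at B3LYP-D3(BJ)/def2-SVP. The optimised structure has a bond order of 0.30 for N1-C2 at the transition state and a bond order of 0.37 for O6-C7. The remaining bonds of the ring come in two pairs. One pair stands at a bond order of 1.39 for C4-O6 and a bond order of 1.40 for C7-C5. The other pair stands at a bond order of 1.55 for N1-C4 and a bond order of 1.49 for C5-C2.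

Two atoms of the ring can also be followed by charge. Along the path come a charge of -0.33 e on O6 at the reactant end of the path and a charge of -0.43 e on O6 at the transition state. The same comparison gives a charge of -0.29 e on C2 at the reactant end of the path and a charge of -0.16 e on C2 at the transition state.

Now set the bond orders against their end points. N1-C2 has covered 31% of the way to its product bond order, and O6-C7 has covered 59% of the way to its product bond order. On average the two forming and breaking bonds stand at 45% of their change in bond order. At the transition state, O6-C7 is further along than N1-C2. The blind forecast that the transition state would be early does not hold: the transition state is central.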